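Bonds to account for in `C=CC[N+:8](=[CH2:1])[O-:7].FC(F)(F)[C:6]#[C:9]C(F)(F)F>>C=CC[N:8]1[CH2:1][C:6](C(F)(F)F)=[C:9](C(F)(F)F)[O:7]1`: C1-C6 and O7-C9 are the two new ones, and no bond is drawn as breaking outright. C1-N8 drops to a single bond from the double bond drawn on the left. C6-C9 goes from the triple bond of the alkyne to a double bond. N8-O7 is drawn as a single bond on both sides, with formal charges on N8 and O7 on the left only.

The step drawn here, read from left to right, is a 1,3-dipolar cycloaddition of a nitrone to an alkyne.

The nitrone is `C=CC[N+:8](=[CH2:1])[O-:7]`. Its reacting unit is the chain C1, N8, O7. C1 is a plain methylene end, carrying two hydrogens and double-bonded to N8. N8 bears the formal positive charge. O7 bears the formal negative charge and is bonded to N8 alone. The remaining substituent on N8 is an allyl group, attached through its methylene carbon. The terminal carbon-carbon double bond of that group stands as drawn in the product too, outside the bonds that change.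

The alkyne is `FC(F)(F)[C:6]#[C:9]C(F)(F)F`. C6 and C9 are its two triple-bonded carbons, and each bears one trifluoromethyl group and nothing else. The two ends of the alkyne are alike as drawn, so swapping the labels C6 and C9 gives the same product.

The product is `C=CC[N:8]1[CH2:1][C:6](C(F)(F)F)=[C:9](C(F)(F)F)[O:7]1`. C1 is now joined to N8 and C6, and O7 to N8 and C9, so the chain and the alkyne carbons close into a five-membered ring of O7, N8, C1, C6 and C9, neutral as drawn. In this ring the double bond lies between C6 and C9, and each of these two carbons still carries its trifluoromethyl group. C1 is a ring methylene between N8 and C6. O7 links N8 to C9. N8 keeps its allyl group and now has three single bonds. Every hydrogen stays on the carbon that carried it.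

At the saddle point the reacting atoms form a ring of five atoms. How far have the two forming bonds come at that point, and where does this step stand in its class?

At B3LYP-D3(BJ)/def2-SVP in the gas phase: electronic energies, counted from the complex of the two partners; a bond's progress is the share made of its change in Wiberg bond order between the path's two ends. 5.8 kcal/mol up to the saddle point, -49.9 kcal/mol from end to end of the path. The saddle point has C1-C6 at 2.27 Å (bond order 0.28) and O7-C9 at 2.07 Å (bond order 0.31). At the saddle point the two forming bonds have come 27% of their way on the mean; its class, 223 steps computed alike, has a median of 31%, with eight of ten from 28% to 33%: this step lies at the lower edge of that span, within a point of its end. Cut in two at their median reaction energy, -43.3 kcal/mol, these steps part so: the more downhill half has its saddle points at a median of 29%, the other half at 32%: in this class the bonds have come less far at the saddle points of the more downhill steps; this step is of the more downhill half. Its class beside two others computed alike, in the order of their median reaction energies; each gives that median and the median of how far the bonds have come at the saddle points: this step's own class, 223 steps: -43.3 kcal/mol, 31%; 68 steps of the kind a [2+2] cycloaddition of two ketenes to a cyclobutane-1,3-dione: -27.8 kcal/mol, 39%; 54 steps of the kind an ester pyrolysis (syn elimination of an acid from a carboxylic or carbonic ester): +9.6 kcal/mol, 53%. On a next step of this step's class allow for 3 points to either side of the class's median: eight of ten or more of its steps lie within that; less far the more downhill that next step is.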